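`Fc1ccc([C:4]2=[CH:1][CH:9]=[CH:7][C@H:3]2[SiH3:5])cc1`

The bond Si5-C7 forms and the bond Si5-C3 breaks in `Fc1ccc([C:4]2=[CH:1][CH:9]=[CH:7][C@H:3]2[SiH3:5])cc1>>Fc1ccc([C:4]2=[CH:3][C@H:7]([SiH3:5])[CH:9]=[CH:1]2)cc1`. The silyl group, a silicon atom with three hydrogens, thereby moves from C3 to C7. The reactant `Fc1ccc(C2=CC=C[C@H]2[SiH3])cc1` is a cyclopentadiene: a ring of five carbon atoms with two double bonds and one saturated carbon. Its labelled form is `Fc1ccc([C:4]2=[CH:1][CH:9]=[CH:7][C@H:3]2[SiH3:5])cc1`. Going round the ring from the saturated carbon, the atoms run C3, C4, C1, C9, C7 and back to C3. C3 carries the silyl group and one hydrogen. Its two ring neighbours differ: C4 carries a para-fluorophenyl group, whereas C7 carries one hydrogen, as do C9 and C1. The silyl group starts on the ring carbon next to the aryl-bearing atom and moves to the ring neighbour on the other side of C3, the one that holds a hydrogen alone. C3 and C7 are directly bonded in both structures, by a single bond, so the group arrives at an adjacent atom. In the same step the ring's double bonds shift: C3-C4 rises to a double bond, C9-C1 rises to a double bond, C7-C9 drops to a single bond and C1-C4 drops to a single bond. The product `Fc1ccc(C2=C[C@H]([SiH3])C=C2)cc1` is again a cyclopentadiene, with a ring of five carbon atoms. With labels it is written `Fc1ccc([C:4]2=[CH:3][C@H:7]([SiH3:5])[CH:9]=[CH:1]2)cc1`. C7 is now the saturated carbon and bears the silyl group and one hydrogen, while C3 keeps its hydrogen and is a doubly bonded ring carbon. The para-fluorophenyl group stays on C4, and its fluorine stays para to that attachment. In the product, C3 stands between C4 and the silyl-bearing C7, so the aryl group and the silyl group sit on ring atoms one carbon apart. As drawn, this reaction is a [1,5]-sigmatropic shift of a silyl group around a cyclopentadiene ring; a card of that class is counted over 43 such reactions that we have computed ourselves, each with a path that joins its two ends; all of them are computed here along the path that moves the silyl group from the saturated ring carbon to the neighbouring ring carbon on the side away from the ring's other group, and start from a 5-(dimethylsilyl)cyclopentadiene with a group at position 1, a 5-silylcyclopentadiene with a group at position 1 or a 5-(trimethylsilyl)cyclopentadiene with a group at position 1. Energies are electronic energies at ωB97M-V/def2-TZVP//B3LYP-D3(BJ)/def2-SVP in the gas phase; a barrier counts from the minimum at the reactant end of the path. From 12.3 kcal/mol to 14.3 kcal/mol run the middle eight tenths of the card's barriers; the median of all is 12.8 kcal/mol. As an estimate for a member left out, the median of the others has a mean absolute error of 0.7 kcal/mol; for 91% of the members it lies within two kcal/mol. Made without this reaction, the estimate is 12.8 kcal/mol. The calculation gives a barrier of 12.6 kcal/mol. Among the card's barriers this one lies inside the span that holds eight of ten. At 0.2 kcal/mol too high, the estimate's miss is smaller than the card's mean error of 0.7 kcal/mol. At the saddle point, Si5-C7 measures 2.14 Å to 2.20 Å in eight of ten of the card's reactions, 2.15 Å by the card's estimate and 2.14 Å in the calculation; Si5-C3 measures 2.14 Å to 2.19 Å in eight of ten of the card's reactions, 2.16 Å by the card's estimate and 2.15 Å in the calculation. As judged by how far its bonds have changed, the saddle point is central.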